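Notes to self: what "the barrier" means for this step.

Bonds to make and break in `Clc1cccc([C:7](=[CH2:5])[N-:3][N+:4]#[C:9]c2ccccc2)c1>>Clc1cccc([C:7]2=[N:3][N:4]=[C:9](c3ccccc3)[CH2:5]2)c1`: C9-C5 forms and closes the ring. N3-C7 rises to a double bond, and C7-C5 drops to a single bond. C9-N4 is drawn triple on the left and double on the right. As drawn, no pair of bonded atoms comes apart. C5 is the methylene end of the vinyl group on C7, and C9 carries the phenyl ring. N3 bears the formal negative charge and N4 the formal positive one; the drawn product is neutral. The drawn product has a five-membered ring.

The step drawn here, read from left to right, is a 1,5-electrocyclisation of an N-vinyl nitrile imine.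

How high is the climb between these structures? Which kind of energy carries that height, and from which point is it counted?

Barriers are counted from the reactant at its lowest located minimum; unless something else is named they are given in electronic energy, in the gas phase, at ωB97M-V/def2-TZVP//B3LYP-D3(BJ)/def2-SVP. On that footing the step has a 12.9 kcal/mol barrier in electronic energy above the reactant at its lowest located minimum at ωB97M-V/def2-TZVP//B3LYP-D3(BJ)/def2-SVP in the gas phase.

Now the kinds of energy, one at a time. Zero-point energy is the vibrational energy that a molecule keeps even in its lowest vibrational state. With that term included, the step has a 12.3 kcal/mol barrier in electronic energy with zero-point energy above the reactant at its lowest located minimum at ωB97M-V/def2-TZVP//B3LYP-D3(BJ)/def2-SVP in the gas phase. At the geometry level, going from electronic energy to electronic energy with zero-point energy at B3LYP-D3(BJ)/def2-SVP in the gas phase moves the barrier, counted from the reactant at its lowest located minimum, by 0.6 kcal/mol, which counts as about the same.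

Enthalpy comes next, and the step shows an 11.7 kcal/mol barrier in enthalpy above the reactant at its lowest located minimum at ωB97M-V/def2-TZVP//B3LYP-D3(BJ)/def2-SVP in the gas phase. Seen from the bare electronic energy, going from electronic energy to enthalpy at B3LYP-D3(BJ)/def2-SVP in the gas phase lowers the barrier, counted from the reactant at its lowest located minimum, by 1.2 kcal/mol.

Then free energy, where the calculation has a 14.2 kcal/mol barrier in free energy (harmonic, 1 atm) above the reactant at its lowest located minimum at ωB97M-V/def2-TZVP//B3LYP-D3(BJ)/def2-SVP in the gas phase. For the same comparison, going from electronic energy to free energy (harmonic, 1 atm) at B3LYP-D3(BJ)/def2-SVP in the gas phase raises the barrier, counted from the reactant at its lowest located minimum, by 1.3 kcal/mol.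

What does the treatment of the low modes do? The step then carries a 13.4 kcal/mol barrier in free energy (low modes after Grimme, 1 atm) above the reactant at its lowest located minimum at ωB97M-V/def2-TZVP//B3LYP-D3(BJ)/def2-SVP in the gas phase. Against the bare electronic energy, going from electronic energy to free energy (low modes after Grimme, 1 atm) at B3LYP-D3(BJ)/def2-SVP in the gas phase moves the barrier, counted from the reactant at its lowest located minimum, by 0.5 kcal/mol, which counts as about the same.

What does the standard state do? Taking the harmonic treatment again, the step has a 14.2 kcal/mol barrier in free energy (harmonic, 1 M) above the reactant at its lowest located minimum at ωB97M-V/def2-TZVP//B3LYP-D3(BJ)/def2-SVP in the gas phase. The low-mode treatment gives a 13.4 kcal/mol barrier in free energy (low modes after Grimme, 1 M) above the reactant at its lowest located minimum at ωB97M-V/def2-TZVP//B3LYP-D3(BJ)/def2-SVP in the gas phase.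

And the starting point of the count? A single molecule reacts here, with no second partner to separate from. Counted from the end of the path itself, the step carries a 12.9 kcal/mol barrier in electronic energy above the minimum at the reactant end of the path at ωB97M-V/def2-TZVP//B3LYP-D3(BJ)/def2-SVP in the gas phase.

Where does the step lead?

The step shows a reaction energy of -42.0 kcal/mol in electronic energy between the minima at the two ends of the path at B3LYP-D3(BJ)/def2-SVP in the gas phase.

The step has a reaction energy of -52.4 kcal/mol in electronic energy between the minima at the two ends of the path at ωB97M-V/def2-TZVP//B3LYP-D3(BJ)/def2-SVP in the gas phase.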